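Start with what the forecaster could see, and what it could not. It had the structures and the bonds that change, and it had no number of the calculation. You get the same view: `C(C)([N:2](C)C[C@@H]1CC(C(=O)O1)(c1ccccc1)c1ccccc1)C.[CH2:9]([Br:1])C=C>>C=C[CH2:9][N@@+:2](C)(C[C@@H]1CC(c2ccccc2)(c2ccccc2)C(=O)O1)C(C)C.[Br-:1]`. What happens here is a substitution of halide by a tertiary amine. N2 carries a methyl group, an isopropyl group and a methylene group. That methylene group is joined to a five-membered ring, a lactone with two phenyl groups on one carbon. C9 is the methylene carbon of the allyl bromide, bonded to Br1 and next to the vinyl group. One bond forms, N2-C9, and one breaks, C9-Br1.

What would you reason from that alone? The forecaster reasoned that two neutral partners would give an ion pair, so the transition state would have to pay for the charge separation on its own. It reasoned that this separation would be rewarded only once the ion pair had largely formed, so the transition state should be late. The vinyl group should lower the barrier, and bromide should be a good leaving group. The forecaster thought that the groups on the nitrogen would raise the barrier and that they would keep N2 somewhat farther from C9. The ester dipole might offset a part of that cost. From these items the forecaster inferred one figure for the barrier. The forecaster concluded that C9-Br1 would be strongly stretched, and that N2-C9 would be well developed at the saddle point.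

Now the calculation. The origin of geometries and energies is OrbMol v2, a neural network potential. Energies are gas-phase electronic energy, counted from the complex of the two partners, unless said otherwise. Bond orders (Wiberg) and charges stem from GFN2-xTB.

How large is the barrier? The calculation gives the step a 26.9 kcal/mol barrier. The blind forecast of 17.0 kcal/mol for the barrier turned out 9.9 kcal/mol too low. The path began from one starting conformer.

What does the saddle point look like? Around C9 you find an angle N2-C9-Br1 of 162° at the saddle. How much bonding is present in that picture? You read a bond order of 0.36 for N2-C9 in the transition state and a bond order of 0.44 for C9-Br1.

Now the bond that forms. The optimised structures give an N2-C9 length of 1.53 Å at the product end of the path. Beside it stands N2-C9 at 1.98 Å at the saddle, and the guess of 2.12 Å for N2-C9 ended up 0.14 Å too long.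

And the bond that breaks? The computed structures give C9-Br1 at 1.96 Å at the reactant end. Next to it comes C9-Br1 at 2.58 Å at the transition state, and the guess of 2.50 Å for C9-Br1 turned out 0.08 Å too short. The potential was trained to match ωB97M-V with def2-TZVPD.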